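The forecaster saw the structures, the bonds that change, the level, the medium and what was asked, and it saw no number of the calculation. The reaction as drawn is `O=C(C(F)(F)F)[C:1]1=[CH:5][C:9](=O)[C@H:8]1Cl>>O=C(C(F)(F)F)/[C:1]([CH:5]=[C:9]=O)=[CH:8]/Cl`. As drawn, from left to right, this step is an electrocyclic ring opening of a cyclobutenone to a vinylketene. The reactant is drawn with a four-membered ring that holds a ketone carbonyl and a carbon-carbon double bond. C9 is the ring carbonyl carbon, C8 bears the chlorine and one hydrogen, C1 carries the trifluoroacetyl group, and C5 is the doubly bonded ring neighbour of C1 and bears one hydrogen. C9-C8 breaks. C9-C5 rises to a double bond, C1-C8 rises to a double bond, and C5-C1 drops to a single bond, which leaves C9 doubly bonded to both oxygen and C5.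

From these structures, the forecaster reasoned that the chlorine on C8 should weaken the adjacent carbon-carbon bond through its inductive pull. It argued that lone-pair donation from the chlorine should also stabilise the character building on C8. The trifluoroacetyl group was expected to stay conjugated from reactant to product, and that should leave the opening unpenalised. The group should also give the delocalised transition state some stabilisation. The barrier should therefore sit below that of a bare cyclobutenone. For the geometry, the forecaster pictured the breaking bond stretched past a normal single bond but short of separation. It reasoned that the reorganisation of the pi electrons should trail the stretch. A moderately exothermic step, with that reorganisation in mid-course at the expected distance, should have a central transition state.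

Unless something else is named, an energy here is an enthalpy at ωB97M-V/def2-TZVP on geometries from B3LYP-D3(BJ)/def2-SVP in the gas phase, and a barrier is counted from the minimum at the reactant end of the path. The path runs in one stage, and its saddle point has a single imaginary frequency of 650i cm-1. How high is the climb? The calculation gives a 31.6 kcal/mol barrier in enthalpy above the minimum at the reactant end of the path at ωB97M-V/def2-TZVP//B3LYP-D3(BJ)/def2-SVP in the gas phase; the blind forecast of 25.0 kcal/mol for the barrier in enthalpy above the minimum at the reactant end of the path at ωB97M-V/def2-TZVP//B3LYP-D3(BJ)/def2-SVP in the gas phase came out 6.6 kcal/mol too low. The step as a whole carries a reaction energy of -9.6 kcal/mol in enthalpy between the minima at the two ends of the path at ωB97M-V/def2-TZVP//B3LYP-D3(BJ)/def2-SVP in the gas phase.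

Attention now turns to the breaking bond. The optimised reactant has C9-C8 measuring 1.57 Å at the reactant end of the path. The optimised saddle point has C9-C8 measuring 2.12 Å at the transition state, and the forecast of 2.10 Å for C9-C8 came out 0.02 Å too short, which counts as a hit.

By bond order is meant the Wiberg bond order in the IAO basis, by charge the IAO charge, at B3LYP-D3(BJ)/def2-SVP. The carbonyl carbon shows a charge of 0.38 e on C9 at the reactant end of the path and then a charge of 0.42 e on C9 at the transition state. How far have the bonds come at the saddle point? The breaking bond appears as C9-C8 with a bond order of 0.41, and C9-C8 stands at 58% of its change in bond order. Around it stand C9-C5 with a bond order of 1.30, C1-C8 with a bond order of 1.26 and C5-C1 with a bond order of 1.41. The blind forecast that the transition state would be central holds: the saddle point is central.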